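I start with the groups on the reacting atoms in `[CH:5]#[N+:1][NH-:8].C1CC1[C:9]#[CH:7]>>C1CC1[c:9]1[nH:8][n:1][cH:5][cH:7]1`. C9 carries the cyclopropyl group. C7 is the end of the alkyne and bears a hydrogen. In the other partner, C5 bears a hydrogen, N1 has the formal plus charge, and N8 has a hydrogen and the formal minus charge. I count the new bonds: C5-C7 and N8-C9. A ring of five atoms closes, and the cyclopropyl group stays on C9.

As drawn, from left to right, this step is a 1,3-dipolar cycloaddition of a nitrile imine to an alkyne.

What would one expect from these structures? The forecaster reasoned that a dipole with no stabilizing substituents should react easily. It expected the alkyne to cost some energy as it distorts toward a bent transition geometry. The forecaster expected a strongly exothermic step. It reasoned that two pi bonds would be traded for two sigma bonds. It also expected the charge-separated dipole to be consumed and the ring to form directly.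

Now I need a number. The level is ωB97M-V/def2-TZVP//B3LYP-D3(BJ)/def2-SVP in the gas phase and the energies are given in electronic energy, unless something else is named; a barrier is counted from the separated molecules. The calculation gives a barrier in electronic energy above the separated molecules at ωB97M-V/def2-TZVP//B3LYP-D3(BJ)/def2-SVP in the gas phase that comes to 9.9 kcal/mol. The blind forecast of 11.0 kcal/mol for the barrier in electronic energy above the separated molecules at ωB97M-V/def2-TZVP//B3LYP-D3(BJ)/def2-SVP in the gas phase came out 1.1 kcal/mol too high, which counts as a hit.

I commit to that figure and change one term at a time. Zero-point energy comes next, and I write down a barrier in electronic energy with zero-point energy above the separated molecules at ωB97M-V/def2-TZVP//B3LYP-D3(BJ)/def2-SVP in the gas phase that comes to 10.8 kcal/mol.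

The enthalpy of activation is the heat content of the saddle point minus that of the separated molecules, with zero-point and thermal motion included. Here I have a barrier in enthalpy above the separated molecules at ωB97M-V/def2-TZVP//B3LYP-D3(BJ)/def2-SVP in the gas phase that comes to 10.4 kcal/mol.

Next I note a barrier in free energy (harmonic, 1 atm) above the separated molecules at ωB97M-V/def2-TZVP//B3LYP-D3(BJ)/def2-SVP in the gas phase that comes to 21.4 kcal/mol.

For my last change of term I read a barrier in free energy (harmonic, 1 M) above the separated molecules at ωB97M-V/def2-TZVP//B3LYP-D3(BJ)/def2-SVP in the gas phase that comes to 19.5 kcal/mol. With the low modes treated, I get a barrier in free energy (low modes after Grimme, 1 M) above the separated molecules at ωB97M-V/def2-TZVP//B3LYP-D3(BJ)/def2-SVP in the gas phase that comes to 20.1 kcal/mol.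

I keep the geometries and change the method. The barrier in electronic energy above the separated molecules in the gas phase, always with the saddle point and the minima on both sides as optimised at B3LYP-D3(BJ)/def2-SVP, comes to 6.9 kcal/mol at B3LYP-D3(BJ)/def2-SVP, 8.8 kcal/mol at B3LYP-D3(BJ)/def2-TZVP, 9.7 kcal/mol at M06-2X/6-311+G(d,p), 9.5 kcal/mol at ωB97X-D/def2-SVP and 9.9 kcal/mol at ωB97M-V/def2-TZVP.

Two last shifts remain. Going from the gas phase to a conductor-like polarizable continuum model of toluene at B3LYP-D3(BJ)/def2-SVP, in electronic energy, raises the barrier, counted from the separated molecules, by 1.4 kcal/mol. Going from the gas phase to a conductor-like polarizable continuum model of acetonitrile at B3LYP-D3(BJ)/def2-SVP, in electronic energy, raises the barrier, counted from the separated molecules, by 2.5 kcal/mol.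

Where does the step lead? The path shows a reaction energy in electronic energy between the minima at the two ends of the path at ωB97M-V/def2-TZVP//B3LYP-D3(BJ)/def2-SVP in the gas phase that comes to -106.6 kcal/mol. The step has a reaction energy in electronic energy between the separate, relaxed molecules of the two sides at ωB97M-V/def2-TZVP//B3LYP-D3(BJ)/def2-SVP in the gas phase that comes to -110.9 kcal/mol. The blind forecast of -72.0 kcal/mol for the reaction energy in electronic energy between the separate, relaxed molecules of the two sides at ωB97M-V/def2-TZVP//B3LYP-D3(BJ)/def2-SVP in the gas phase came out 38.9 kcal/mol too high.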